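In `C[C:9]1=[C:2](c2ccco2)[N:7](C)[C:1](=[O:4])[C:10]1=[O:6]>>C[C:9](/[C:2](c1ccco1)=[N:7]/C)=[C:10]=[O:6].[C-:1]#[O+:4]`, what becomes of N7-C1 and C1-C10, the two bonds that have to break, and what barrier does the step carry? As drawn, from left to right, this step is a loss of carbon monoxide from a pyrrole-2,3-dione to an imidoylketene. The reactant is a neutral five-membered ring made of N7, C1, C10, C9 and C2. C1 and C10 are neighbouring ring carbonyl carbons: C1 is doubly bonded to O4 and C10 is doubly bonded to O6. C1 stands between N7 and C10. N7 is the ring's one nitrogen and carries a methyl group. C2 and C9 share the ring's one carbon-carbon double bond. C2 carries a furan ring, joined through the furan carbon next to the furan oxygen, and C9 carries a methyl group. N7-C1 breaks and C1-C10 breaks, and both of these are bonds of C1. No bond forms between atoms that were apart in the reactant, and no hydrogen changes its place. C1 leaves with O4 as carbon monoxide, drawn with a triple bond between them, a negative formal charge on C1 and a positive formal charge on O4. The five-membered ring is gone, and an open chain remains. N7-C2 rises to a double bond, which gives an imine nitrogen bearing its methyl group and C2. C9-C2 drops to a single bond. C10-C9 rises to a double bond, and C10 now stands at the end of the chain with double bonds to both C9 and O6, the ketene unit. Barriers from the reactant at its lowest located minimum, in electronic energy, in the gas phase, on geometries optimised at B3LYP-D3(BJ)/def2-SVP. This step's barrier is 53.2 kcal/mol at B3LYP-D3(BJ)/def2-SVP and 48.6 kcal/mol at ωB97M-V/def2-TZVP: it moves by -4.6 kcal/mol. The 84 steps of its class computed alike show -2.6 kcal/mol in the median for that change, eight of ten between -3.9 kcal/mol and -1.6 kcal/mol: this step lies under the lower end of that span. A next step of this class computed alike: its barrier at B3LYP-D3(BJ)/def2-SVP plus the class's median, give or take 1.3 kcal/mol, is what to expect at ωB97M-V/def2-TZVP: it held in eight of ten or more of these steps. On this step itself 53.2 kcal/mol with the median added gives 50.6 kcal/mol, 2.0 kcal/mol from the 48.6 kcal/mol at ωB97M-V/def2-TZVP: outside that allowance.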